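What does one bromine on the end of the diene do to its ring closure with an aldehyde?

Good question, and we can begin with the drawings alone. The hydrogen member is `[CH2:4]=[CH:2][CH:5]=[CH2:8].c1cc(C[CH:9]=[O:3])co1>>c1cc(C[C@@H:9]2[CH2:4][CH:2]=[CH:5][CH2:8][O:3]2)co1`, and the bromo member is `Br/[CH:8]=[CH:5]/[CH:2]=[CH2:4].c1cc(C[CH:9]=[O:3])co1>>Br[C@H:8]1[CH:5]=[CH:2][CH2:4][C@@H:9](Cc2ccoc2)[O:3]1`. Look at the atoms that gain a bond. C9 is the carbonyl carbon and carries the furylmethyl group, and O3 is the carbonyl oxygen. C4 and C8 are the two ends of the diene. C4-C9 forms at one end and C8-O3 forms at the other, so a ring of six atoms closes with one oxygen in it. The single change sits right on a reacting atom: C8 carries a bromine in place of one hydrogen. Nothing else differs between the two members.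

Here is what one would expect from the structures alone. The forecaster reasoned that the carbonyl carbon would be the electrophilic site and that C4-C9 would lead C8-O3. It expected cation-like character at C8 in the transition state. Inductive pull from the bromine would slow the reaction by itself, but its lone pairs should feed that positive center. The forecaster also expected a stabilizing halogen-oxygen arrangement in the transition state. The forecaster judged that these effects would outweigh the pull and that the bromo member would have the lower barrier. It also guessed a figure for the gap.

Unless something else is named, an energy here is an electronic energy at ωB97M-V/def2-TZVP on geometries from B3LYP-D3(BJ)/def2-SVP in the gas phase and a barrier is counted from the separated molecules. The blind forecast that the bromo member would have the lower barrier holds: the barrier in electronic energy above the separated molecules at ωB97M-V/def2-TZVP//B3LYP-D3(BJ)/def2-SVP in the gas phase for the bromo member, 23.6 kcal/mol, is lower than that for the hydrogen member, 24.7 kcal/mol. Regarding the size of the gap, the blind forecast of 1.2 kcal/mol for the gap by which the bromo member would lie below the other, both barriers taken in electronic energy above the separated molecules at ωB97M-V/def2-TZVP//B3LYP-D3(BJ)/def2-SVP in the gas phase, came out 0.1 kcal/mol too large, which counts as a hit. With the bromine on C8, the barrier in electronic energy above the separated molecules at ωB97M-V/def2-TZVP//B3LYP-D3(BJ)/def2-SVP in the gas phase of the bromo member lies 1.1 kcal/mol below that of the hydrogen member.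

Now take each transition state, one bond at a time. The bond orders are of Wiberg's kind, in the IAO basis, at B3LYP-D3(BJ)/def2-SVP. Start with the bond at the changed atom. The share of its change in bond order that C8-O3 has made at the transition state of the bromo member, 26%, is smaller than that at the transition state of the hydrogen member, 37%. At the other end of the diene, the share of its change in bond order that C4-C9 has made at the transition state of the bromo member, 54%, is larger than that at the transition state of the hydrogen member, 48%. Now put both forming bonds in one view. The mean share of their change in bond order that the two forming bonds have made at the transition state of the hydrogen member, 42%, and that at the transition state of the bromo member, 40%, are about the same. How evenly do they change? The synchronicity at the transition state of the hydrogen member, 0.87, is larger than that at the transition state of the bromo member, 0.65. Inside the bromo member, at the transition state of the bromo member, C4-C9 is further along than C8-O3. For the place of each transition state on the path, the transition state of the hydrogen member is central, and the transition state of the bromo member is early. Where does the step end? In the closed rings, the reaction energy in electronic energy between the separate, relaxed molecules of the two sides at ωB97M-V/def2-TZVP//B3LYP-D3(BJ)/def2-SVP in the gas phase for the hydrogen member, -28.2 kcal/mol, is higher than that for the bromo member, -31.1 kcal/mol.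

And how does the share of change at C8-O3 go with the barrier in this pair?

In this pair the lower barrier in electronic energy above the separated molecules at ωB97M-V/def2-TZVP//B3LYP-D3(BJ)/def2-SVP in the gas phase goes with the smaller share of its change in bond order that C8-O3 has made at the transition state.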